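`O=c1o[cH:9][cH:5][cH:3][c:1]1C(F)(F)F.[CH:8]#[CH:2]>>O=C1O[C@H:9]2[CH:5]=[CH:3][C@:1]1(C(F)(F)F)[CH:8]=[CH:2]2`

`O=c1o[cH:9][cH:5][cH:3][c:1]1C(F)(F)F.FC(F)(F)[C:2]#[CH:8]>>O=C1O[C@H:9]2[CH:5]=[CH:3][C@:1]1(C(F)(F)F)[CH:8]=[C:2]2C(F)(F)F`

Each of the two reactions drawn here, read from left to right, is a Diels-Alder reaction of a 2-pyrone with an alkyne.

The single change between the two structures sits on C2 of the alkyne: in the hydrogen member that carbon bears a hydrogen, and in the trifluoromethyl member it bears a trifluoromethyl group. The partner is ethyne in the hydrogen member and trifluoropropyne in the trifluoromethyl member. C8, the other alkyne carbon, bears a hydrogen in both. The pyrone is the same molecule in both members: a six-membered ring of one oxygen and five carbons, with a carbonyl carbon beside the ring oxygen. C9 stands on the other side of that oxygen, then come C5, C3 and C1, and C1 closes the ring back to the carbonyl carbon. C1 bears a trifluoromethyl group of its own in both members. Two bonds form, the same two in both members: C1-C8 and C9-C2. No bond breaks as drawn. C1-C3 and C5-C9 drop to single bonds, C3-C5 rises to a double bond, and C8-C2 drops from a triple to a double bond. The changed group stands directly on a reacting atom, C2, which gains the bond to C9. Each product is a bridged bicyclic lactone with C1 and C9 as bridgeheads. Three bridges join them: the C3-C5 double bond, the C8-C2 double bond, and the carbonyl carbon with the ring oxygen.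

The kind of energy and the medium stay the same throughout: electronic energy, in the gas phase; either member's barrier starts from the separated molecules; no lower barrier is named where the two lie within 1.0 kcal/mol; the geometries come from B3LYP-D3(BJ)/def2-SVP for both levels.

At B3LYP-D3(BJ)/def2-SVP the calculation gives 17.9 kcal/mol for the hydrogen member and 14.3 kcal/mol for the trifluoromethyl member: the trifluoromethyl member has the lower one, by 3.6 kcal/mol.

For the hydrogen member the barrier at ωB97M-V/def2-TZVP is 22.2 kcal/mol, for the trifluoromethyl member it is 18.9 kcal/mol; the trifluoromethyl member's is the lower by 3.3 kcal/mol.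

Between B3LYP-D3(BJ)/def2-SVP and ωB97M-V/def2-TZVP the two barriers move by +4.3 kcal/mol (the hydrogen member) and +4.6 kcal/mol (the trifluoromethyl member); with its sign, as the trifluoromethyl member's barrier less the hydrogen member's, the gap reads -3.6 kcal/mol and then -3.3 kcal/mol: a move of 0.3 kcal/mol.

Among 533 counted pairs that 315 reactions of the class form, the median size of a barrier's move is 4.6 kcal/mol, that of a gap's move 0.6 kcal/mol; 1.4 kcal/mol or less holds for eight of ten gaps; counted over the 344 pairs whose gap is called at B3LYP-D3(BJ)/def2-SVP: the same order at ωB97M-V/def2-TZVP in 251, the other order in 14, too close to call in 79; the count holds this pair too.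

For a further pair of this class, the gap at ωB97M-V/def2-TZVP is usually found within 1.4 kcal/mol of the gap at B3LYP-D3(BJ)/def2-SVP; a barrier by itself moves by 4.6 kcal/mol in the median, at least twice as far as a gap (0.6 kcal/mol); what is counted is how the change of level carries through a pair, not the error of either level.

For this pair the gap's move is 0.3 kcal/mol: within the 1.4 kcal/mol of eight in ten; and the order stands: the lower barrier is the trifluoromethyl member's at B3LYP-D3(BJ)/def2-SVP and at ωB97M-V/def2-TZVP.

How often such an estimate holds was counted on some computed cases of the class; for further cases it may hold less often.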